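`CS(=O)(=O)[N:7]=[N+:5]=[N-:3].C/[CH:8]=[CH:6]/OC(F)(F)F`

A methylsulfonyl group stands on N7, one end of the azide chain N7, N5, N3; the other end, N3, carries no substituent. On the alkene, a trifluoromethoxy group stands on C6 and a methyl group on C8. The drawn reaction brings these two molecules together: `CS(=O)(=O)[N:7]=[N+:5]=[N-:3].C/[CH:8]=[CH:6]/OC(F)(F)F>>CS(=O)(=O)[N:7]1[N:5]=[N:3][C@H:8](C)[C@H:6]1OC(F)(F)F`

Which bonds change as drawn? Two bonds form, N7-C6 and N3-C8. C6-C8 drops to a single bond, and so does N7-N5. In the product as drawn, N7, N5, N3, C8 and C6 make a five-membered ring. The nitrogen with the methylsulfonyl group is now bonded to the carbon with the trifluoromethoxy group, and the free end of the azide is bonded to the carbon with the methyl group.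

As drawn, from left to right, this step is a 1,3-dipolar cycloaddition of an azide to an alkene.

Where do the structures come from? The saddle point of this step and the minima on both sides were optimised at B3LYP-D3(BJ)/def2-SVP in the gas phase. At the saddle point, the reacting atoms form a ring of five atoms.

How high is the barrier at the level of the geometry? Unless something else is named, an energy here is an electronic energy at B3LYP-D3(BJ)/def2-SVP in the gas phase and a barrier is counted from the separated molecules. For this step the calculation finds a barrier of 14.3 kcal/mol at B3LYP-D3(BJ)/def2-SVP in the gas phase, in electronic energy, above the separated molecules.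

What do other levels give for the same saddle point? Each of them is a single point on the structures already optimised. The first of the two yields a barrier of 14.5 kcal/mol at PBE0-D3(BJ)/def2-SVP//B3LYP-D3(BJ)/def2-SVP in the gas phase, in electronic energy, above the separated molecules. Next comes a barrier of 19.7 kcal/mol at ωB97X-D/6-311+G(d,p)//B3LYP-D3(BJ)/def2-SVP in the gas phase, in electronic energy, above the separated molecules.

What about the energy of the whole step? The geometry's own level assigns it a -30.8 kcal/mol reaction energy at B3LYP-D3(BJ)/def2-SVP in the gas phase, in electronic energy, between the separate, relaxed molecules of the two sides. The first single point yields a -37.9 kcal/mol reaction energy at PBE0-D3(BJ)/def2-SVP//B3LYP-D3(BJ)/def2-SVP in the gas phase, in electronic energy, between the separate, relaxed molecules of the two sides. The second single point yields a -33.9 kcal/mol reaction energy at ωB97X-D/6-311+G(d,p)//B3LYP-D3(BJ)/def2-SVP in the gas phase, in electronic energy, between the separate, relaxed molecules of the two sides.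

How far does each single-point barrier stand from the barrier at the geometry's own level? Taking the levels in the same order, with B3LYP-D3(BJ)/def2-SVP as the reference, PBE0-D3(BJ)/def2-SVP//B3LYP-D3(BJ)/def2-SVP moves the barrier, counted from the separated molecules, by no more than 0.2 kcal/mol, in electronic energy in the gas phase: the two values count as about the same. Turning to the remaining level, with B3LYP-D3(BJ)/def2-SVP as the reference, ωB97X-D/6-311+G(d,p)//B3LYP-D3(BJ)/def2-SVP gives a barrier, counted from the separated molecules, that is 5.4 kcal/mol higher, in electronic energy in the gas phase.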